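Exam question: for the step `Cc1cccc([C:9]#[N+:4][S-:8])c1.CO[CH:2]=[CH2:1]>>CO[C@H:2]1[C:9](c2cccc(C)c2)=[N:4][S:8][CH2:1]1`, which bonds change, where does the transition state lie, and how high is the barrier?

Answer. At the reactant end stand two separate molecules. The first, `Cc1cccc([C:9]#[N+:4][S-:8])c1`, has a benzene ring with a methyl group, and this ring carries C9. C9 is drawn with a triple bond to N4, N4 bears a formal positive charge, and S8, bonded to N4, bears a formal negative charge. C9 and S8 are thus the two ends of the chain C9, N4, S8. The second molecule, `CO[CH:2]=[CH2:1]`, has a methoxy group on C2, and C2 is joined by a double bond to the methylene end C1.

As drawn, from left to right, this step is a 1,3-dipolar cycloaddition of a nitrile sulfide to an alkene.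

Comparing the two sides of the arrow gives the changes. C9-C2 forms, joining C9 to the carbon that bears the methoxy group. S8-C1 forms at the methylene end. C2-C1 drops to a single bond, and C9-N4 drops to a double bond. The product `CO[C@@H:2]1[CH2:1][S:8][N:4]=[C:9]1c1cccc(C)c1` holds a five-membered ring, and its ring atoms are three carbons, one nitrogen and one sulfur. In this product C2 is bonded to the oxygen of the methoxy group, to C9, to C1 and to one hydrogen, while C9 stays bonded to the benzene ring.

Two conventions hold for the numbers below. Here the level is B3LYP-D3(BJ)/def2-SVP in the gas phase and the energies are given in electronic energy, unless something else is named; a barrier is counted from the complex of the two partners. Further, the bond orders are of Wiberg's kind, in the IAO basis and the charges are IAO charges.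

The atoms to watch are C9 and C2 in one pair, S8 and C1 in the other. 1% into the stretch of the path in which the bonds change, the electronic energy at B3LYP-D3(BJ)/def2-SVP in the gas phase stands at 9.1 kcal/mol above the complex of the two partners; C9-C2 is 2.62 Å long (bond order 0.05), S8-C1 is 2.95 Å long (0.06).

Where does the transition state lie? The transition state lies at 39% of the stretch of the path in which the bonds change. Judged by how far the bond changes have come, the transition state is early. The path runs in one stage.

How high is the barrier there? The calculation finds a barrier in electronic energy above the complex of the two partners at B3LYP-D3(BJ)/def2-SVP in the gas phase that comes to 17.2 kcal/mol. Right beside it stands a barrier in electronic energy above the complex of the two partners at ωB97M-V/def2-TZVP//B3LYP-D3(BJ)/def2-SVP in the gas phase that comes to 20.3 kcal/mol.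

What lengths and bond orders do C9-C2 and S8-C1 have on the way down from the saddle point? 49% into the stretch of the path in which the bonds change, the electronic energy at B3LYP-D3(BJ)/def2-SVP in the gas phase stands at 15.9 kcal/mol above the complex of the two partners; C9-C2 is 2.07 Å long (bond order 0.47), S8-C1 is 2.57 Å long (0.44).

The point at 49% of that stretch is not the path's end: its energy stands 46.4 kcal/mol above the minimum at the product end of the path. The step carries a reaction energy of -30.5 kcal/mol in electronic energy between the minima at the two ends of the path at B3LYP-D3(BJ)/def2-SVP in the gas phase. B3LYP-D3(BJ)/def2-SVP puts this step's reaction energy too high: on the same geometries ωB97M-V/def2-TZVP gives -40.1 kcal/mol.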